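Question: for the step `[H]/[N:2]=[C:7](\O)[CH2:1]/[C:3](C)=N\C>>C/N=[C:3](/C)[NH:2][C:7](O)=[CH2:1]`, what would somebody who sees only the structures forecast for the saddle point and the barrier, what does the calculation give, and what became of each guess?

The forecaster thought at once of an imidoyl group that changes its place of attachment within one molecule. It reasoned that the carbon which changes partners is trigonal and could therefore keep contact with both ends of the three-atom unit. The forecaster pictured a four-membered arrangement in which the lone pair on nitrogen would begin to bond while the old carbon-carbon bond stretches. In the forecaster's view the imine nitrogen on the migrating carbon would help by taking up electron density, and the hydroxyl group would help by pushing density toward the new double bond. Even so, the forecaster expected poor orbital overlap in so small a ring. It reasoned that both bonds would have to be substantially developed at once, so it expected a stretched breaking bond beside a forming bond that would still be long. The forecaster judged the two sides to be of like stability, and it concluded that the transition state should be central.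

The drawn structures can be read as follows. The reactant is `[H]/[N:2]=[C:7](\O)[CH2:1]/[C:3](C)=N\C` and the product is `C/N=[C:3](/C)[NH:2][C:7](O)=[CH2:1]`. C1 is a methylene carbon that stands between C7 and C3 in the reactant. C7 bears the hydroxyl group and is doubly bonded to N2. C3 bears a methyl group and the methylimino nitrogen on both sides of the equation. Between the two pictures N2-C3 forms and C3-C1 breaks. N2-C7 drops to a single bond, and C7-C1 rises to a double bond. The hydrogen on N2 stays where it is. The four reacting atoms N2, C7, C1 and C3 make up the ring of the transition state.

The geometry comes next. The calculation gives lengths of 1.83 Å for N2-C3 and 2.10 Å for C3-C1 at the transition state. For what follows, by bond order is meant the Wiberg bond order in the IAO basis, by charge the IAO charge, at B3LYP-D3(BJ)/def2-SVP on the data set's geometries. The calculation gives a bond order of 0.51 for N2-C3 at the transition state and a bond order of 0.42 for C3-C1. The two bonds inside the three-atom unit show a bond order of 1.20 for C7-C1 and a bond order of 1.54 for N2-C7. On how far each has come: N2-C3 has made 48% of its change in bond order, and C3-C1 has made 56% of its change in bond order. On the average, the two forming and breaking bonds have made 52% of their change in bond order on average. The calculation also gives a synchronicity of 0.91 at the transition state. The charges found are 0.29 e on C3 at the transition state, -0.51 e on C1 and -0.40 e on N2.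

Now the energies, with their convention stated beforehand: the level is B3LYP-D3/TZVP in the gas phase and the energies are given in electronic energy, unless something else is named; a barrier is counted from the reactant as the data set optimised it on its own. The energies are the RGD1 data set's own, at B3LYP-D3/TZVP; the set assigned the saddle point to this reaction with a trained classifier and reports no path followed from it at a DFT level; bond orders and charges are ours, at B3LYP-D3(BJ)/def2-SVP on the data set's geometries. For the forward direction the calculation gives a barrier of 62.7 kcal/mol in electronic energy at B3LYP-D3/TZVP in the gas phase (above the reactant as the data set optimised it on its own). Between the two sides it gives a reaction energy of 9.7 kcal/mol in electronic energy at B3LYP-D3/TZVP in the gas phase (between the molecules of the two sides, each as the data set optimised it on its own). At this level the calculation puts the product further above the reactant than the forecaster's guess of like stability implied. For the back reaction it gives a reverse barrier of 53.0 kcal/mol in electronic energy at B3LYP-D3/TZVP in the gas phase (above the product as the data set optimised it on its own).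

The verdicts follow, item by item. On the forming bond: the blind forecast of 1.90 Å for N2-C3 at the transition state came out 0.07 Å too long, which counts as a hit. On the breaking bond: the forecast of 2.05 Å for C3-C1 came out 0.05 Å too short, which counts as a hit. On the position of the saddle point: the blind forecast that the transition state would be central holds: the saddle point is central. On the height: the blind forecast of 39.0 kcal/mol for the barrier in electronic energy at B3LYP-D3/TZVP in the gas phase (above the reactant as the data set optimised it on its own) came out 23.7 kcal/mol too low.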